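The forecaster had the drawn structures, the list of bonds that change, the level of theory and the medium. It had no geometry of the saddle point and no energy. The open-chain reactant `C[O:5][C:2](C)(O)[C:1](C)=[O:9]` carries a methoxy group, a hydroxyl group and a methyl group on C2, and next to C2 stands the ketone carbon C1 with its own methyl group and the oxygen O9. In the product `C[O:5][C:1]1(C)[O:9][C:2]1(C)O` the methoxy oxygen O5 is attached to C1, and O9 bridges C1 and C2 in a ring of three atoms. The labelled reaction is `C[O:5][C:2](C)(O)[C:1](C)=[O:9]>>C[O:5][C:1]1(C)[O:9][C:2]1(C)O`. As drawn, C1-O5 forms, C2-O9 forms and C2-O5 breaks. The reacting atoms C1, C2, O5 and O9 make up a ring of four atoms at the transition state.

From these structures the forecaster reasoned that the methoxy shift and the ring closure would happen in a single event. It thought that the hydroxyl and methyl groups could support partial positive charge on C2 as the methoxy group departs, and it thought that the lone pairs of O5 could bridge the two carbons. The forecaster judged this help to be limited, since it pictured a neutral arrangement with nothing around it to assist. It reasoned that closing a three-membered ring and giving up the carbon-oxygen double bond should cost energy, so it expected a transition state that looks like the product. On the geometry, the forecaster expected the departing methoxy bond to be stretched beyond its normal length, and it expected the ring-closing contact to have drawn in toward a bonded distance. For the barrier, the forecaster argued that a neutral alkoxy shift with ring formation would be demanding, and it set its guess accordingly.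

The geometry comes first. At the outset the calculation gives C2-O5 measuring 1.43 Å at the reactant end of the path. The located saddle point has a single imaginary frequency of 220i cm-1, and its geometry shows C1-O5 at 1.55 Å and C2-O9 at 2.28 Å and C2-O5 at 2.25 Å at the transition state. For the ring bond that is still to close, the end of the path has C2-O9 measuring 1.43 Å at the product end of the path, and the migrated methoxy group ends with C1-O5 measuring 1.38 Å.

How far has each bond changed at the saddle point? A note on definitions is needed here: the bond orders are of Wiberg's kind, in the IAO basis and the charges are IAO charges, at B3LYP-D3(BJ)/def2-SVP. For the arriving methoxy oxygen, C1-O5 has covered 68% of the way to its product bond order at the transition state. For the bond it leaves, C2-O5 has covered 84% of the way to its product bond order. For the ring closure, C2-O9 has covered 16% of the way to its product bond order. The calculation adds that along the path C2-O5 changes before C2-O9, and that along the path C2-O9 lags behind C1-O5. Over all three, the three forming and breaking bonds have made 56% of their change in bond order on average at the transition state, and the calculation assigns a synchronicity of 0.64 at the transition state. The carbonyl bond retains a C1-O9 bond order of 1.34 at the transition state. The charges tell where the electrons sit meanwhile: the calculation gives a charge of -0.40 e on O9 at the reactant end of the path and then a charge of -0.63 e on O9 at the transition state. On the carbon that the methoxy group leaves it gives a charge of 0.38 e on C2 at the reactant end of the path and then a charge of 0.39 e on C2 at the transition state. As to the form of the profile, the path runs in one stage.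

The energies need a convention: unless something else is named, an energy here is an electronic energy at ωB97M-V/def2-TZVP on geometries from B3LYP-D3(BJ)/def2-SVP in the gas phase, and a barrier is counted from the minimum at the reactant end of the path. The calculation gives a 49.1 kcal/mol barrier in electronic energy above the minimum at the reactant end of the path at ωB97M-V/def2-TZVP//B3LYP-D3(BJ)/def2-SVP in the gas phase. For the overall change it gives a reaction energy of 14.3 kcal/mol in electronic energy between the minima at the two ends of the path at ωB97M-V/def2-TZVP//B3LYP-D3(BJ)/def2-SVP in the gas phase.

The guesses can now be taken one at a time. On the departing methoxy bond, the blind forecast of 2.05 Å for C2-O5 at the transition state came out 0.20 Å too short. On the ring-closing contact, the forecast of 1.85 Å for C2-O9 came out 0.43 Å too short. On the place of the saddle point along the path, the blind forecast that the transition state would be late does not hold: this is a central transition state. On the height of the climb, the blind forecast of 55.0 kcal/mol for the barrier in electronic energy above the minimum at the reactant end of the path at ωB97M-V/def2-TZVP//B3LYP-D3(BJ)/def2-SVP in the gas phase came out 5.9 kcal/mol too high.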